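`CC(C)C[C:3]([CH2:5][O:9][CH:6]=[CH2:2])=[CH2:7]`

The ring of six atoms in which the bonds change runs C2, C6, O9, C5, C3 and C7. These atoms belong to the ether `C=COCC(=C)CC(C)C`, labelled `CC(C)C[C:3]([CH2:5][O:9][CH:6]=[CH2:2])=[CH2:7]`. O9 is the only heteroatom in the molecule, and it joins two carbon fragments. On one side it is bonded to C6, a carbon with one hydrogen, which is double-bonded to the terminal methylene C2. On the other side it is bonded to the methylene C5, which leads on to C3. C3 is double-bonded to a second terminal methylene, C7, and it also carries an isobutyl group. This group is the only substituent on the six reacting atoms: C2, C5 and C7 each hold two hydrogens, C6 holds one, and O9 holds none. The drawn reactant is open-chain, and its two double bonds are separated by O9 and C5.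

In one step, the two terminal methylene carbons become joined as C2-C7 forms, and O9-C5 breaks. The remaining four bonds of the ring change their order: C6-O9 rises to a double bond and C5-C3 rises to a double bond, while C2-C6 drops to a single bond and C3-C7 drops to a single bond.

The product, also open-chain, is `C=C(CCC=O)CC(C)C`, labelled `CC(C)C[C:3](=[CH2:5])[CH2:7][CH2:2][CH:6]=[O:9]`. It is an aldehyde: C6 keeps its hydrogen and now bears O9 as the carbonyl oxygen. A chain of two methylene groups, C2 and C7, runs from C6 to C3. C5 has become a terminal methylene on C3. The isobutyl group stays on C3, which therefore holds this group, the terminal methylene and the chain that leads to the aldehyde carbon.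

55 reactions that we have computed ourselves make up a card of this reaction's class: each, as drawn, a Claisen-type [3,3]-sigmatropic rearrangement of an allyl vinyl or allyl aryl ether, sulfide or amine, each with a path that joins its two ends; all of them are computed here along the path that passes through a chair-shaped saddle point, and start from a 5-substituted allyl vinyl ether. Energies are electronic energies at ωB97M-V/def2-TZVP//B3LYP-D3(BJ)/def2-SVP in the gas phase; a barrier counts from the minimum at the reactant end of the path. From 26.8 kcal/mol to 32.8 kcal/mol run the middle eight tenths of the card's barriers; the median of all is 30.3 kcal/mol. As an estimate for a member left out, the median of the others has a mean absolute error of 1.9 kcal/mol; for 62% of the members it lies within two kcal/mol. The card's estimate for this reaction, made without it, comes to 30.3 kcal/mol. The barrier from the calculation itself is 32.9 kcal/mol. Against the card's middle eight tenths this barrier lies at the span's upper edge. The estimate came out 2.6 kcal/mol too low, a miss larger than the card's mean error of 1.9 kcal/mol. At the saddle point, C2-C7: between 2.24 Å and 2.38 Å in eight of ten of the card's reactions, 2.32 Å by the card's estimate, 2.34 Å in the calculation; O9-C5: between 1.82 Å and 1.93 Å in eight of ten of the card's reactions, 1.90 Å by the card's estimate, 1.92 Å in the calculation. The saddle point is central, judged by how far the bond changes have come.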